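`O=C[C:5](=[CH2:9])[CH2:6][S:1][C:7]#[N:2]>>O=C[C:5]([CH2:9][N:2]=[C:7]=[S:1])=[CH2:6]`

`C[Si](C)(C)O[C:5](=[CH2:9])[CH2:6][S:1][C:7]#[N:2]>>C[Si](C)(C)O[C:5]([CH2:9][N:2]=[C:7]=[S:1])=[CH2:6]`

Taken from left to right as drawn, the one reaction is a [3,3]-sigmatropic rearrangement of an allylic cyanate or thiocyanate to an isocyanate or isothiocyanate and so is the other.

The single change between the two structures is the group on C5: the formyl member carries a formyl group there, bonded through its carbonyl carbon, and the trimethylsiloxy member carries a trimethylsiloxy group, bonded through its oxygen. On the left-hand side of each reaction stands an allylic thiocyanate: C5 is double-bonded to the methylene carbon C9 and single-bonded to the methylene carbon C6, C6 carries S1, and S1 carries the cyano group made up of C7 and N2. On the right-hand side of each stands an allylic isothiocyanate: C5 is double-bonded to C6 and single-bonded to C9, C9 carries N2, and C7 is double-bonded to both N2 and S1. In both reactions N2-C9 forms and S1-C6 breaks. C6-C5 rises to a double bond and C5-C9 drops to a single bond. C7-S1 rises to a double bond, and N2-C7 drops from a triple to a double bond. On each side of each reaction the changed group stands directly on C5, an atom whose bonds change.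

Which member has the lower, that is the more negative, reaction energy is said only for differences above 1.0 kcal/mol; neither the level nor the medium changes: each number is a reaction energy at B3LYP-D3(BJ)/def2-SVP in the gas phase; the structures of reactants and products were optimised once, at B3LYP-D3(BJ)/def2-SVP, and their harmonic frequencies come from that level too; for both members the reaction energy is taken between the reactant and the product, each at its lowest located minimum, right-hand side less left-hand side; the zero-point-corrected energy of a molecule is its electronic energy together with what its harmonic vibrations hold at absolute zero.

In electronic energy the reaction energy of the formyl member is -10.1 kcal/mol and that of the trimethylsiloxy member -12.7 kcal/mol; the two differ by 2.6 kcal/mol, with the trimethylsiloxy member the lower.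

For the reaction energy in the zero-point-corrected energy the calculation returns -9.2 kcal/mol for the formyl member and -11.7 kcal/mol for the trimethylsiloxy member: a difference of 2.5 kcal/mol, and the trimethylsiloxy member lies lower.

Subtracting the formyl member's reaction energy from the trimethylsiloxy member's gives the energy of a formal exchange: the trimethylsiloxy member's reaction forwards, the formyl member's backwards.

Between electronic energy and the zero-point-corrected energy the shifts in reaction energy are +0.9 kcal/mol for the formyl member, +1.0 kcal/mol for the trimethylsiloxy member; that takes the difference from -2.6 kcal/mol to -2.5 kcal/mol: a change of 0.1 kcal/mol.

For 205 pairs from 147 reactions of the class, signs aside, the median is 0.4 kcal/mol for a reaction energy's shift and 0.2 kcal/mol for a difference's change, and 0.4 kcal/mol bounds the change in eight pairs out of ten; 151 pairs can be ranked in electronic energy, and in the zero-point-corrected energy the ranking is unchanged in 148, reversed in none and lost, as too close, in 3; that count includes this pair.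

For one more pair from the class, estimate the difference in the zero-point-corrected energy by the one in electronic energy; eight times out of ten the two lie within 0.4 kcal/mol; the ranking is kept in 148 of 151 ranked pairs; single reaction energies are shifted at least twice as much, 0.4 kcal/mol against 0.2 kcal/mol in the median; the accuracy of the harmonic treatment is not what these counts test.

Carried over unchanged, this pair's difference would be off by 0.1 kcal/mol, within the 0.4 kcal/mol allowed; and the trimethylsiloxy member keeps the lower reaction energy from electronic energy to the zero-point-corrected energy.

How often such an estimate holds was counted on some computed cases of the class; for further cases it may hold less often.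

The electronic reaction energies are better taken from ωB97M-V/def2-TZVP, which on the same geometries gives -1.9 kcal/mol for the formyl member and -5.0 kcal/mol for the trimethylsiloxy member.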